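`CC[S:6]([CH2:9][CH3:4])=[N:7]S(=O)(=O)C1CC1`

What sits at the reacting atoms of this sulfur compound? On S6 you find two ethyl groups and, by a double bond, N7; on N7 you find a sulfonyl group that carries a cyclopropyl ring. The step as drawn is `CC[S:6]([CH2:9][CH3:4])=[N:7]S(=O)(=O)C1CC1>>[CH2:4]=[CH2:9].CC[S:6][NH:7]S(=O)(=O)C1CC1`. The step drawn here, read from left to right, is a syn elimination of a sulfilimine over five centres, the nitrogen taking the beta hydrogen, giving an alkene and a sulfenamide.

Which molecules do you have? On the left stands one, the sulfilimine `CC[S:6]([CH2:9][CH3:4])=[N:7]S(=O)(=O)C1CC1`. On the right stand two: ethene, `[CH2:4]=[CH2:9]`, and the sulfenamide `CC[S:6][NH:7]S(=O)(=O)C1CC1`. Which ethyl group reacts? Take the labelled one: C9 is its methylene carbon, bonded to S6, and C4 is its methyl carbon, which carries H4. The five centres are H4, C4, C9, S6 and N7. Which bonds are new on the product side? One: H4-N7 forms, and N7, which bears no hydrogen in the reactant, bears the former H4 in the sulfenamide. Which bonds are gone? Two: H4-C4 breaks, and C9-S6 breaks. C4-C9, a single bond in the reactant, rises to a double bond, and C4 and C9 are the two carbons of ethene. Between S6 and N7 the drawing has a double bond on the reactant side and a single bond on the product side.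

Everything here is at B3LYP-D3(BJ)/def2-SVP in the gas phase, the geometries and harmonic frequencies too; the class is one in which one molecule becomes two; each reaction energy is the difference between the separate, relaxed molecules of the two sides: what the product side has, less what the reactant side has; 298.15 K, every species an ideal gas at 1 atm; the entropy term means minus the temperature times the entropy of the product side less that of the reactant side, so lost entropy shows as a plus. The electronic reaction energy of this step, 0.0 kcal/mol, becomes -13.7 kcal/mol in free energy: the correction amounts to -13.7 kcal/mol. By itself the entropy term is -11.6 kcal/mol: each of the two products has translation and rotation of its own, where the one reactant had a single share; beside the entropy term stands -2.1 kcal/mol of zero-point energy and thermal enthalpy. Over all 8,900 computed steps in which one molecule becomes two, whatever their class, none larger than 27 non-hydrogen atoms, the middle one of the corrections is -15.2 kcal/mol; four in five stay between -17.1 kcal/mol and -13.4 kcal/mol; for a similar step of a class not counted here the rule by the count of molecules says: take 15.2 kcal/mol off its electronic reaction energy; margin 1.9 kcal/mol. The margin is too narrow for some kinds of splitting, though, which take off about 18 kcal/mol. In this one class 95 steps are counted: median correction -13.7 kcal/mol, four fifths of them between -15.0 kcal/mol and -13.3 kcal/mol; the step told here stands inside that range. Knowing the class sharpens the estimate: take 13.7 kcal/mol off the electronic reaction energy of a further step to reach the one in free energy, margin 1.3 kcal/mol (how far that range reaches from its median: at least four in five of the counted steps stay within that margin); both margins are on the correction between the two kinds of energy, neither on the level's own error. Here the rule by the count of molecules yields -15.2 kcal/mol and the calculation -13.7 kcal/mol: a gap of 1.5 kcal/mol, inside that rule's margin of 1.9 kcal/mol. With the class's median, 0.0 kcal/mol less 13.7 kcal/mol, the estimate for this step, -13.7 kcal/mol, meets the computed value to the tenth; of the two the class's rule lands nearer.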